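Read as drawn, the step `[H]/N=C\[N:9](N)[O:2][CH:6](C)C>>[H]/N=C\[N+:9](N)([O-:2])[CH:6](C)C` places an isopropyl group on O2, with C6 as its attachment carbon, which bears two methyl groups and one hydrogen. O2 is bonded in turn to N9, and N9 also carries an amino group and the carbon of an iminomethyl group, whose double bond runs to a nitrogen bearing one hydrogen. The bonds that change in this step: a carbon-nitrogen bond forms and a carbon-oxygen bond breaks; the members of its class, steps that start from one molecule, drawn from two public data sets and recomputed here, share this pattern. Membership goes by the changing bonds and by which of them share an atom, not by what else the molecule bears; the largest member has 10 non-hydrogen atoms. The reactant is an open-chain molecule with no ring and no formal charge on any atom. O2 has two single bonds in it, one to C6 and one to N9, and N9 has three single bonds. C6-O2 breaks and C6-N9 forms in the same step. Both changing bonds end at C6, and O2 and N9 are direct neighbours, so C6 exchanges one atom of the chain for its neighbour. The product is new in its C6-N9 bond and in its two formal charges. N9 now bears a positive formal charge, and O2 is a terminal oxygen, bonded to N9 alone, with a negative formal charge. The two charges sit on adjacent atoms, and the molecule as a whole is neutral. Both barriers count from the minimum at the reactant end of the path, at B3LYP-D3(BJ)/def2-SVP in the gas phase, with geometries and harmonic frequencies of that level; in this class one molecule passes through the saddle point. The zero-point energy is the vibrational energy left at absolute zero; the saddle point's share less the starting point's is added to the electronic barrier. This step's barrier is 71.1 kcal/mol in electronic energy and 69.1 kcal/mol with zero-point energy: a correction of -2.0 kcal/mol. 111 steps of the class are counted: their median correction is -1.9 kcal/mol, and four of five run from -2.2 kcal/mol to -1.4 kcal/mol; this step's correction lies inside that range. For a further step of the class: its electronic barrier less 1.9 kcal/mol, margin 0.5 kcal/mol: enough in at least four of five counted steps. Here: 69.2 kcal/mol with the median correction, 69.1 kcal/mol by the calculation: 0.1 kcal/mol apart, inside the margin.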